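Put yourself in the forecaster's seat, with nothing but two drawings. The forecaster reasoned that this would be a ring opening tied to a hydrogen shift between neighbouring carbons. It reasoned that such a change should be costly, since two strong bonds would be weakened at once and the hydrogen would have to bridge two carbons.

Before we go on with that reasoning, look at the drawings yourself. The reactant is `CC(C)(N)[CH:8]1[CH2:2][CH:3]1N`, the product `CC(C)(N)[C:8](=[CH2:2])[CH2:3]N`. In the reactant, C8, C2 and C3 make up a three-membered ring. C8 carries H8 and the carbon that bears two methyl groups and an amino group. C3 carries the other amino group. Which bonds change? C8-H8 breaks, C3-C2 breaks, C3-H8 forms, and C8-C2 rises to a double bond. The reacting atoms H8, C8, C2 and C3 form a ring of four atoms at the transition state.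

What would bring the cost down? The forecaster argued that the nitrogen lone pair on the hydrogen-receiving carbon should steady the character that would develop there as the ring bond stretches. It thought that the opening of the ring would help as well, but that this help should be felt mainly in the product. From this the forecaster concluded that the barrier would be large, though it should lie under that of the unsubstituted parent case.

And the geometry? The forecaster pictured the ring bond stretched past a normal single bond, and it expected the hydrogen to sit roughly between its two carbons. The forecaster judged that breaking and making would both be about equally incomplete, and it expected a central transition state.

Now to the calculation, geometry before energy. The saddle point shows 1.23 Å for C8-H8 and 2.46 Å for C3-C2 and 1.60 Å for C3-H8 at the transition state. To say how much bonding these distances carry you need a definition: by bond order is meant the Wiberg bond order in the IAO basis, by charge the IAO charge, at B3LYP-D3(BJ)/def2-SVP on the data set's geometries. The calculation gives a C8-H8 bond order of 0.59 at the transition state, a C3-C2 bond order of 0.31 and a C3-H8 bond order of 0.26. For the bond that gains double-bond character in the drawings, it gives a C8-C2 bond order of 1.32. How far has each bond come? On the two breaking bonds: C8-H8 has made 37% of its change in bond order, and C3-C2 has made 64% of its change in bond order. On the forming bond: C3-H8 has made 27% of its change in bond order. So breaking, chiefly of the ring bond, runs ahead of making, whereas the forecaster expected the two to be about equally incomplete. Setting the ring bond beside each bond to hydrogen: at the transition state, C3-C2 is further along than C8-H8, and at the transition state, C3-C2 is further along than C3-H8. Over all of them, on average the three forming and breaking bonds stand at 42% of their change in bond order at the transition state. Where does the charge sit? The calculation puts -0.56 e on C2 and 0.00 e on C3.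

How high is the saddle point? A word on convention comes before any energy: energies are given in electronic energy at B3LYP-D3/TZVP in the gas phase, unless something else is named, and a barrier is counted from the reactant as the data set optimised it on its own. The energies are the RGD1 data set's own, at B3LYP-D3/TZVP; the set assigned the saddle point to this reaction with a trained classifier and reports no path followed from it at a DFT level; bond orders and charges are ours, at B3LYP-D3(BJ)/def2-SVP on the data set's geometries. The data set lists this step in the opposite direction: the side told here as the reactant is the one that it lists as the product, and the barrier told here is counted from the data set's own energies of the saddle point and of that side. With that said, the calculation gives a barrier in electronic energy at B3LYP-D3/TZVP in the gas phase (above the reactant as the data set optimised it on its own) that comes to 58.0 kcal/mol. For the two sides set against each other, it gives a reaction energy of -5.6 kcal/mol in electronic energy at B3LYP-D3/TZVP in the gas phase (between the molecules of the two sides, each as the data set optimised it on its own). For the way back, it gives a reverse barrier in electronic energy at B3LYP-D3/TZVP in the gas phase (above the product as the data set optimised it on its own) that comes to 63.5 kcal/mol.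

Now go through the items one by one with me. On the barrier: the blind forecast of 57.0 kcal/mol for the barrier in electronic energy at B3LYP-D3/TZVP in the gas phase (above the reactant as the data set optimised it on its own) lies 1.0 kcal/mol under the calculated value and counts as a hit. On the place of the transition state: the blind forecast that the transition state would be central holds: the saddle point is central. On the ring bond: the blind forecast of 2.12 Å for C3-C2 at the transition state is 0.34 Å shorter than the calculated value. On the new bond to hydrogen: the forecast of 1.40 Å for C3-H8 is 0.20 Å shorter than the calculated value.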